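`C[C:6](c1ccccc1)=[CH2:7].FC(F)(F)[C:8](=[O:10])[O:9][OH:2]`

Both reactions use the same peroxy acid, `O=C(OO)C(F)(F)F`, and the same alkene core: C6 carries a methyl group and an aryl ring, and C7 is the methylene end. The phenyl reaction, with its reacting atoms labelled, is `C[C:6](c1ccccc1)=[CH2:7].FC(F)(F)[C:8](=[O:10])[O:9][OH:2]>>C[C@:6]1(c2ccccc2)[CH2:7][O:2]1.FC(F)(F)[C:8]([OH:10])=[O:9]`. Reading the two sides, C7-O2 and C6-O2 form, O2-O9 breaks, O2-H2 breaks and H2-O10 forms. The epoxide `C[C@]1(c2ccccc2)CO1` holds a three-membered ring, and the acid `O=C(O)C(F)(F)F` is the other product.

The one change is a nitro group on the aryl ring: the alkene of the second reaction is `[CH2:7]=[C:6](C)c1ccc([N+](=O)[O-])cc1`. The group sits on no atom that gains or loses a bond, and on no neighbour of such an atom. Its place is the ring carbon opposite the one joined to C6. The peroxy acid, the methyl group and the methylene end stay untouched.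

What does the nitro group do to the barrier? Energies are given in electronic energy at ωB97M-V/def2-TZVP//B3LYP-D3(BJ)/def2-SVP in the gas phase, unless something else is named, and a barrier is counted from the separated molecules. In the calculation, from the phenyl member to the 4-nitrophenyl member the barrier in electronic energy above the separated molecules at ωB97M-V/def2-TZVP//B3LYP-D3(BJ)/def2-SVP in the gas phase goes up by 2.6 kcal/mol, from 15.0 kcal/mol to 17.6 kcal/mol.

What does each transition state look like, starting from C6, the reacting atom closest to the change? Bond orders are Wiberg bond orders in the IAO basis and charges are IAO charges, at B3LYP-D3(BJ)/def2-SVP. How does C6-O2 stand beside the other new bond to O2? At the transition state of the phenyl member, C6-O2 is less advanced than C7-O2, and C7-O2 is further along than C6-O2 at the transition state of the 4-nitrophenyl member. And how does it stand beside the peroxide bond that must break? At the transition state of the phenyl member, C6-O2 is less advanced than O2-O9, and O2-O9 is further along than C6-O2 at the transition state of the 4-nitrophenyl member.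

Where does the hydrogen stand, between O2 and O10? For the phenyl member, at the transition state of the phenyl member, C6-O2 and H2-O10 are about equally far along. Set against the new bond at C7, C7-O2 is further along than H2-O10 at the transition state of the phenyl member, and at the transition state of the 4-nitrophenyl member, C7-O2 is further along than H2-O10. Set against the peroxide bond, O2-O9 is further along than O2-H2 at the transition state of the phenyl member, and O2-O9 is further along than O2-H2 at the transition state of the 4-nitrophenyl member.

Do the two members part in how far each bond has come, or in the charges on the reacting atoms? The two members are about the same in the share of its change in bond order that C7-O2 has made, the share of its change in bond order that C6-O2 has made, the share of its change in bond order that H2-O10 has made, the share of its change in bond order that O2-H2 has made, the share of its change in bond order that O2-O9 has made, the charge on C7, the charge on C6, the charge on O2, the charge on H2, the charge on O9 and the charge on O10, all at the transition state. Where on the path does the saddle point lie? In the optimised structures, the transition state is early in both members.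

Where does the step end, once the epoxide and the acid have separated? The reaction energy in electronic energy between the separate, relaxed molecules of the two sides at ωB97M-V/def2-TZVP//B3LYP-D3(BJ)/def2-SVP in the gas phase for the phenyl member, -54.0 kcal/mol, and that for the 4-nitrophenyl member, -54.0 kcal/mol, are about the same.

How far does the effect on the barrier hang on the level? The barrier in electronic energy above the separated molecules at B3LYP-D3(BJ)/def2-SVP in the gas phase for the phenyl member, 4.1 kcal/mol, is lower than that for the 4-nitrophenyl member, 6.6 kcal/mol.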